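Each partner in `CC(=O)O[C:3]([CH:7]=[CH2:5])=[CH2:2].CC(=O)OC[CH:1]=[O:8]>>CC(=O)OC[C@H:1]1[CH2:5][CH:7]=[C:3](OC(C)=O)[CH2:2][O:8]1` carries an acetate ester group close to the atoms that react. In `[CH2:5]=[CH:7][C:3](=[CH2:2])OC(C)=O` the acetoxy group stands on C3, an inner carbon of the diene unit, and C2 and C5 are the two methylene ends of that unit. In `CC(=O)OC[CH:1]=[O:8]` an acetoxymethyl group stands on C1, the carbonyl carbon, and O8 is the carbonyl oxygen.

The step drawn here, read from left to right, is a hetero-Diels-Alder reaction of a diene with a heterodienophile.

As drawn, C5-C1 forms and C2-O8 forms, and a ring of six atoms closes in `CC(=O)OC[C@H:1]1[CH2:5][CH:7]=[C:3](OC(C)=O)[CH2:2][O:8]1`, with the acetoxymethyl group on C1 and the acetoxy group still on C3. C1-O8, C2-C3 and C5-C7 each drop to a single bond. C7-C3 rises to a double bond inside the new ring.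

The saddle point and the minima on both sides were optimised at B3LYP-D3(BJ)/def2-SVP, and each further level discussed here is a single point on those geometries. At the saddle point the reacting atoms form a ring of six atoms, and the arrangement is exo, with acetoxymethyl as the reference group. Two questions are open. How high is the barrier to this saddle point at each level, and how far does the number differ from one level to the next?

Unless something else is named, an energy here is an electronic energy at B3LYP-D3(BJ)/def2-SVP in the gas phase and a barrier is counted from the separated molecules. The geometry's own level supplies the reference, where the calculation finds a 19.1 kcal/mol barrier at B3LYP-D3(BJ)/def2-SVP in the gas phase, in electronic energy, above the separated molecules. A single point with the first further level yields a 25.9 kcal/mol barrier at B3LYP/6-31G(d)//B3LYP-D3(BJ)/def2-SVP in the gas phase, in electronic energy, above the separated molecules. The second single point, with a different functional and a different basis set, yields a 25.6 kcal/mol barrier at M06-2X/def2-TZVP//B3LYP-D3(BJ)/def2-SVP in the gas phase, in electronic energy, above the separated molecules.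

Now the energy of the whole step, from the two reactants to the ring. The reference level has a -29.4 kcal/mol reaction energy at B3LYP-D3(BJ)/def2-SVP in the gas phase, in electronic energy, between the separate, relaxed molecules of the two sides. The first single point comes out at a -22.1 kcal/mol reaction energy at B3LYP/6-31G(d)//B3LYP-D3(BJ)/def2-SVP in the gas phase, in electronic energy, between the separate, relaxed molecules of the two sides. The second comes out at a -29.3 kcal/mol reaction energy at M06-2X/def2-TZVP//B3LYP-D3(BJ)/def2-SVP in the gas phase, in electronic energy, between the separate, relaxed molecules of the two sides.

What, then, separates each barrier from the reference value? For the first single point, with B3LYP-D3(BJ)/def2-SVP as the reference, B3LYP/6-31G(d)//B3LYP-D3(BJ)/def2-SVP gives a barrier, counted from the separated molecules, that is 6.8 kcal/mol higher, in electronic energy in the gas phase. For the second, with B3LYP-D3(BJ)/def2-SVP as the reference, M06-2X/def2-TZVP//B3LYP-D3(BJ)/def2-SVP gives a barrier, counted from the separated molecules, that is 6.5 kcal/mol higher, in electronic energy in the gas phase.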